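Which bonds are new and which are gone in the step `C1CC1[C:8](C1CC1)=[O+:2][O-:3].C[OH:6]>>C[O:6][C:8](C1CC1)(C1CC1)[O:2][OH:3]`? Two cyclopropyl groups sit on C8 of the carbonyl oxide `[O-:3][O+:2]=[C:8](C1CC1)C1CC1`, O2 is bonded to C8, and O3 stands at the end of the chain; the alcohol `C[OH:6]` is methanol, with a methyl group and H6 on O6. The step drawn here, read from left to right, is an addition of the O-H bond of a single water or alcohol molecule across a carbonyl oxide, computed in the gas phase. Each cyclopropyl group is a three-membered carbon ring. In the carbonyl oxide, C8 is drawn with a double bond to O2, O2 carries a formal positive charge and O3 a formal negative charge. The product `C[O:6][C:8]([O:2][OH:3])(C1CC1)C1CC1` is one neutral molecule. Its C8 bears four single bonds: to O6, to O2 and to the two cyclopropyl groups. Two bonds form: C8-O6 joins the methanol oxygen to the former carbonyl carbon, and O3-H6 closes a hydroperoxide group at the terminal oxygen. One bond breaks: O6-H6 is lost, and H6 passes from O6 to O3. C8-O2 drops to a single bond. With its methyl group, O6 is the oxygen of a methoxy group in the product. Reaction energies are differences between the separate, relaxed molecules of the two sides; all energies are electronic energies in the gas phase; one set of geometries, optimised at B3LYP-D3(BJ)/def2-SVP, serves both levels. From B3LYP-D3(BJ)/def2-SVP to B3LYP-D3(BJ)/def2-TZVP this step's reaction energy goes from -41.1 kcal/mol to -32.2 kcal/mol; the shift is +8.9 kcal/mol. Among the 95 steps counted for this class, the same change of level shifts the reaction energy by +8.8 kcal/mol in the median, by +6.6 kcal/mol to +10.3 kcal/mol in eight of ten; this step, one of those counted, lies inside that span. For a further step of this class, the estimate of the reaction energy at B3LYP-D3(BJ)/def2-TZVP is the value at B3LYP-D3(BJ)/def2-SVP plus 8.8 kcal/mol; 2.2 kcal/mol is the margin, as far as that span reaches from the median; the margin is on the shift between the two levels alone, not on how accurate either level is. For this step the rule yields -41.1 kcal/mol plus 8.8 kcal/mol, that is -32.3 kcal/mol, against -32.2 kcal/mol at B3LYP-D3(BJ)/def2-TZVP; the two values lie 0.1 kcal/mol apart, inside the margin. On the same geometries the more reliable ωB97M-V/def2-TZVP gives this step a reaction energy of -41.6 kcal/mol.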